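`C[S@:4](=O)[O:5][CH2:6][C:2]#[C:3]C1CC1`

Start with the left-hand side and take it group by group, as you would at the board. Sulfur S4 carries a methyl group and a doubly bonded oxygen, and its third neighbour is O5. O5 is bonded to the methylene carbon C6. C6 sits on the alkyne carbon C2, and the other alkyne carbon, C3, carries the cyclopropyl ring. Here is the reaction as drawn, with those labels on the atoms: `C[S@:4](=O)[O:5][CH2:6][C:2]#[C:3]C1CC1>>C[S@:4](=O)(=[O:5])[C:3](C1CC1)=[C:2]=[CH2:6]`

The step drawn here, read from left to right, is a [2,3] rearrangement of a propargyl sulfinate to an allenyl sulfone.

Now hold the two sides against each other and name what you see. On the right, S4 is bonded to C3, so C3-S4 forms. C6 and O5 have parted, so C6-O5 breaks. Look at what else the drawing shows you. C2-C6 rises to a double bond. O5-S4 rises to a double bond. C3-C2, a triple bond on the left, stands as a double bond on the right, so C2 has double bonds to both of its neighbours there. The methyl group stays on S4, and the cyclopropyl ring stays on C3. At the transition state, the reacting atoms form a ring of five atoms.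

You need two conventions for the numbers from here on. Barriers are counted from the minimum at the reactant end of the path; unless something else is named they are given in electronic energy, in the gas phase, at B3LYP-D3(BJ)/def2-SVP. Charges are IAO charges and bond orders are Wiberg bond orders in the IAO basis.

Now walk the path with me. The path has a single stage. Where does the transition state lie? The transition state comes at 36% of the stretch of the path in which the bonds change. And how far have the bonds come there? Judged by how far the bond changes have come at the transition state, 48% on average (under 40% early, over 60% late), the transition state is central; the per cent of the stretch says where it lies on the way, which is another measure. How high is the barrier? The calculation gives a barrier of 34.1 kcal/mol in electronic energy above the minimum at the reactant end of the path at B3LYP-D3(BJ)/def2-SVP in the gas phase. Right beside it stands a barrier of 33.1 kcal/mol in electronic energy above the minimum at the reactant end of the path at ωB97M-V/def2-TZVP//B3LYP-D3(BJ)/def2-SVP in the gas phase.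

Which of the two drawn bonds has come further at that point? C6-O5 is further along than C3-S4 at the transition state. Do they change together or one after the other? Along the path C3-S4 lags behind C6-O5.

Now put your finger on C3-S4 and C6-O5. 51% into the stretch of the path in which the bonds change, the electronic energy at B3LYP-D3(BJ)/def2-SVP in the gas phase stands at 31.5 kcal/mol above the minimum at the reactant end of the path; C3-S4 is 2.28 Å long (bond order 0.38), C6-O5 is 2.21 Å long (0.20).

Keep your eye on the same pair, C3-S4 and C6-O5. 100% into that stretch the energy stands at 12.5 kcal/mol; C3-S4 is 1.91 Å long (bond order 0.65), C6-O5 is 2.72 Å long (0.02).

And here, at 100% of that stretch the path is not yet at its end: the energy there lies 10.6 kcal/mol above the minimum at the product end of the path. For the step as drawn, the calculation arrives at a reaction energy of 1.9 kcal/mol in electronic energy between the minima at the two ends of the path at B3LYP-D3(BJ)/def2-SVP in the gas phase. A basis as small as def2-SVP describes oxidised sulfur poorly. On the same geometries the more reliable ωB97M-V/def2-TZVP gives this step a reaction energy of -12.1 kcal/mol. In electronic energy the step is therefore downhill, not uphill.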